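How far does the barrier of `C[C:2](C)([OH:1])[C@H:3](C)[O:8]O>>C[C:2](C)([O:8]O)[C@@H:3](C)[OH:1]` depend on the calculation behind it, and what should I allow for on a next step of this sort?

Two bonds have to form, C2-O8 and C3-O1, and two have to break, C2-O1 and C3-O8. What changes in this step is this: two carbon-oxygen bonds form and two carbon-oxygen bonds break; the class of this step holds steps that start from one molecule, taken from two public data sets and computed anew, that share one pattern of such changes with it. The sorting looks at the changing bonds and at which of them share an atom, at nothing beyond in the molecule; the members hold up to 9 non-hydrogen atoms.

Let us read the reactant patiently, atom by atom. Its carbons C2 and C3 are bonded to each other. C2 bears two methyl groups and the hydroxyl oxygen O1. C3 bears one methyl group, one hydrogen and O8. O8 is the inner oxygen of a hydroperoxy group, and it is linked to a terminal oxygen that carries a hydrogen. The molecule is at once a tertiary alcohol and a secondary hydroperoxide, and C3 is its one stereocentre. Neither structure has a formal charge on any atom. At the saddle point the reacting atoms C2, O1, C3 and O8 form a ring of four atoms. In the product, C2 bears the hydroperoxy group through the new bond C2-O8, and C3 bears the hydroxyl group through the new bond C3-O1. As drawn, the product has the opposite configuration at C3, with O1 in the position that corresponds to O8.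

Counted from the minimum at the reactant end of the path: electronic energies, gas phase, geometries from B3LYP-D3(BJ)/def2-SVP throughout. +3.2 kcal/mol: by so much this step's barrier moves from B3LYP-D3(BJ)/def2-SVP, 75.1 kcal/mol, to ωB97M-V/def2-TZVP, 78.3 kcal/mol. The 127 steps of its class computed alike show +3.4 kcal/mol in the median for that change, eight of ten between +0.9 kcal/mol and +5.3 kcal/mol: this step lies inside that span. Take the barrier at B3LYP-D3(BJ)/def2-SVP of a next step computed alike and add the median of its class; the barrier at ωB97M-V/def2-TZVP should lie within 2.5 kcal/mol of that: eight of ten or more of the counted steps lay inside. On this step itself the barrier at B3LYP-D3(BJ)/def2-SVP lies 3.2 kcal/mol from the one at ωB97M-V/def2-TZVP; the median added brings it to 78.5 kcal/mol, 0.2 kcal/mol away: within the allowance. The 127 steps counted include this step.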